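On the left of `[H]/N=[C:2](/C[CH:3](C)C)[NH2:9]>>[H]/N=[C:2]1/C[C:3]1(C)C.[NH3:9]`, C2 carries the imine nitrogen and the amino nitrogen N9, and a methylene group links it to C3, which bears two methyl groups and the hydrogen H3. The imine nitrogen with its own hydrogen stays on C2 on both sides of the arrow, and C3 keeps its two methyl groups. The right side holds `[H]/N=[C:2]1/C[C:3]1(C)C` and `[NH3:9]`. Reading one side against the other, C3-H3 breaks, C2-N9 breaks, C3-C2 forms and N9-H3 forms. The amino nitrogen takes H3 and departs as ammonia, and C2, the methylene carbon and C3 close a ring of three carbon atoms.

C2, C3, H3 and N9 are the reacting atoms, and at the saddle point they form a ring of four atoms. That saddle point and the minima on both sides were optimised at B3LYP-D3(BJ)/def2-SVP in the gas phase. Every other level in this text is a single point on those geometries. How high is the barrier at this saddle point, and how far does the number differ from level to level?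

Barriers are counted from the minimum at the reactant end of the path; unless something else is named they are given in electronic energy, in the gas phase, at B3LYP-D3(BJ)/def2-SVP. Three other levels stand on these geometries. Take them by name: first B3LYP/def2-SVP, which shares its basis set with the optimisation, then M06-2X/def2-TZVP and ωB97M-V/def2-TZVP, which share another basis set. What does each of them do to the barrier? For the first of the three, set against B3LYP-D3(BJ)/def2-SVP, B3LYP/def2-SVP//B3LYP-D3(BJ)/def2-SVP moves the barrier, counted from the minimum at the reactant end of the path, by 0.7 kcal/mol, which counts as about the same, both in electronic energy in the gas phase. For the second, set against B3LYP-D3(BJ)/def2-SVP, M06-2X/def2-TZVP//B3LYP-D3(BJ)/def2-SVP raises the barrier, counted from the minimum at the reactant end of the path, by 2.1 kcal/mol, both in electronic energy in the gas phase. For the third, set against B3LYP-D3(BJ)/def2-SVP, ωB97M-V/def2-TZVP//B3LYP-D3(BJ)/def2-SVP raises the barrier, counted from the minimum at the reactant end of the path, by 2.4 kcal/mol, both in electronic energy in the gas phase.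

With the shifts settled, the barriers themselves remain. What is the number at each level, taken in the same order? The calculation finds a 96.5 kcal/mol barrier in electronic energy above the minimum at the reactant end of the path at B3LYP-D3(BJ)/def2-SVP in the gas phase. Next comes a 97.2 kcal/mol barrier in electronic energy above the minimum at the reactant end of the path at B3LYP/def2-SVP//B3LYP-D3(BJ)/def2-SVP in the gas phase. Then comes a 98.6 kcal/mol barrier in electronic energy above the minimum at the reactant end of the path at M06-2X/def2-TZVP//B3LYP-D3(BJ)/def2-SVP in the gas phase. The list closes with a 98.9 kcal/mol barrier in electronic energy above the minimum at the reactant end of the path at ωB97M-V/def2-TZVP//B3LYP-D3(BJ)/def2-SVP in the gas phase.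

One question concerns the two ends of the path: what separates the minima on both sides? The optimised structures give a reaction energy of 43.1 kcal/mol in electronic energy between the minima at the two ends of the path at B3LYP-D3(BJ)/def2-SVP in the gas phase. The first single point yields a reaction energy of 41.9 kcal/mol in electronic energy between the minima at the two ends of the path at B3LYP/def2-SVP//B3LYP-D3(BJ)/def2-SVP in the gas phase. The second yields a reaction energy of 40.4 kcal/mol in electronic energy between the minima at the two ends of the path at M06-2X/def2-TZVP//B3LYP-D3(BJ)/def2-SVP in the gas phase. The third yields a reaction energy of 41.0 kcal/mol in electronic energy between the minima at the two ends of the path at ωB97M-V/def2-TZVP//B3LYP-D3(BJ)/def2-SVP in the gas phase.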